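Start with what hangs on the ring. `O=[S:3]1(=O)[CH2:5][CH:1]=[CH:7][C@H:9]1Br` is a five-membered cyclic sulfone: S3 carries two oxygens and is bonded to two ring carbons, C5 and C9. C5 is a plain methylene with two hydrogens. C9 carries the bromine and one hydrogen, and it is the only stereocentre in the molecule. The ring double bond, C1-C7, links the two: C1 is joined to C5 and C7 is joined to C9. The second starting structure, `O=[S:3]1(=O)[CH2:5][CH:1]=[CH:7][C@@H:9]1Br`, is the same ring with the opposite configuration drawn at C9. The two are mirror images, and either enantiomer can take either of the paths that follow.

Both paths make the same changes to the bonds. C5-S3 breaks and C9-S3 breaks. The sulfur leaves with its two oxygens as `O=S=O`. C5-C1 rises to a double bond, C7-C9 rises to a double bond, and C1-C7 drops to a single bond. What is left is a bromodiene with the bromine on one end. The two paths differ in the geometry of the alkene at C7-C9 and go by that name. The Z-alkene path, `O=[S:3]1(=O)[CH2:5][CH:1]=[CH:7][C@H:9]1Br>>O=[S:3]=O.Br/[CH:9]=[CH:7]\[CH:1]=[CH2:5]`, ends in `C=C/C=C\Br`. The E-alkene path, `O=[S:3]1(=O)[CH2:5][CH:1]=[CH:7][C@@H:9]1Br>>O=[S:3]=O.Br/[CH:9]=[CH:7]/[CH:1]=[CH2:5]`, ends in `C=C/C=C/Br`.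

The forecaster reasoned that the whole difference would lie in how C9 turns as the ring opens. It reasoned that bromine swinging outward would give the E-alkene and swinging inward would give the Z-alkene. The forecaster expected that an inward swing would push the bromine toward the inner hydrogen on C5 and toward the departing sulfur dioxide. An outward swing should leave the bromine in open space. The forecaster reasoned that the bromine lone pairs would also stay out of the interior of the forming diene on the outward swing. The forecaster judged that the penalty for the inward swing would stay moderate, since the bonds to sulfur should be long at the transition state. The forecaster expected that the E-alkene path would have the lower barrier, and it guessed a figure for the gap.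

Energies are given in electronic energy at ωB97M-V/def2-TZVP//B3LYP-D3(BJ)/def2-SVP in the gas phase, unless something else is named, and a barrier is counted from the reactant at its lowest located minimum. On the order of the two paths, the blind forecast that the E-alkene path would have the lower barrier holds: the barrier in electronic energy above the reactant at its lowest located minimum at ωB97M-V/def2-TZVP//B3LYP-D3(BJ)/def2-SVP in the gas phase on the Z-alkene path, 36.3 kcal/mol, is higher than that on the E-alkene path, 31.4 kcal/mol. The blind forecast of 3.0 kcal/mol for the gap by which the E-alkene path would lie below the other, both barriers taken in electronic energy above the reactant at its lowest located minimum at ωB97M-V/def2-TZVP//B3LYP-D3(BJ)/def2-SVP in the gas phase, came out 1.9 kcal/mol too small, which counts as a hit. The barrier in electronic energy above the reactant at its lowest located minimum at ωB97M-V/def2-TZVP//B3LYP-D3(BJ)/def2-SVP in the gas phase of the Z-alkene path lies 4.9 kcal/mol above that of the E-alkene path, and the E-alkene path is favoured over the Z-alkene path, of the paths computed.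

The end points of the two paths are the next thing to look at, with sulfur dioxide lost on each. The reaction energy in electronic energy between the separate, relaxed molecules of the two sides at ωB97M-V/def2-TZVP//B3LYP-D3(BJ)/def2-SVP in the gas phase on the E-alkene path, 13.0 kcal/mol, and that on the Z-alkene path, 12.7 kcal/mol, are about the same.

Next come the transition states. By bond order is meant the Wiberg bond order in the IAO basis, by charge the IAO charge, at B3LYP-D3(BJ)/def2-SVP. The question is how far each has moved from the ring toward the open chain. The transition state is central in both paths. The two paths are about the same in the mean share of their change in bond order that the two breaking bonds have made and the charge on C9, all at the transition state.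

What is worth reading is where the two structures part. Synchronicity asks whether the two breaking bonds to sulfur keep pace with each other. The synchronicity at the E-alkene transition state, 0.87, is smaller than that at the Z-alkene transition state, 0.98, and at the Z-alkene transition state, C9-S3 and C5-S3 are about equally far along. The two ends of the C5-S3 bond carry the other difference. The charge on S3 at the E-alkene transition state, 1.54 e, is more positive than that at the Z-alkene transition state, 1.51 e. At the carbon end of that bond, the charge on C5 at the E-alkene transition state, -0.35 e, is more negative than that at the Z-alkene transition state, -0.32 e.

One more pair of barriers stands beside all of this: the barrier in electronic energy above the reactant at its lowest located minimum at B3LYP-D3(BJ)/def2-SVP in the gas phase on the Z-alkene path, 21.7 kcal/mol, is higher than that on the E-alkene path, 18.0 kcal/mol.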